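How high is the barrier of this step, and how long is the new bond at its transition state?

Let us begin with what the forecaster could see, and what not: it had the drawn structures, the bonds that change and the question, and it had no number from the calculation. Here is the reaction: `c1(ccc(cc1C(F)(F)F)-[c:5]1ccn[c:8]([cH:2]1)N1C[C@H](N(C)C(=O)C)CC1)Sc1cc2c(cc1)OCCO2.[CH3:7]>>FC(F)(F)c1cc([C:5]2[C@@H:2]([C:8](N=CC=2)N2C[C@H](N(C(C)=O)C)CC2)[CH3:7])ccc1Sc1cc2c(OCCO2)cc1`. The drawing shows an attack of a small carbon radical at a carbon of a six-membered aromatic ring.

Read the labels with care. C2 bears a hydrogen and lies between C8 and C5. C8 carries an amine nitrogen, and C5 carries an aryl group. C7 is the methyl carbon. In the product C2-C7 is a new bond, and C8-C2 and C2-C5 are drawn as single bonds.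

The forecaster reasoned from the parent case of methyl adding to unsubstituted benzene. It expected the groups next to C2 to lower the barrier slightly. It reasoned that the aryl group on C5 would delocalize the developing spin. The forecaster thought that the amine nitrogen on C8 would stabilize spin on its carbon through its lone pair. It mistakenly expected the ring nitrogen to help accept spin density, though that nitrogen is meta to C2 and the spin falls mainly on the ortho and para carbons. Against that, the forecaster argued that the amino group would make C2 the most electron-rich ring carbon, and it expected little polar help for a weakly nucleophilic methyl radical. It judged the penalty from the flanking substituents to be minor. It also expected dispersion between the methyl radical and the large substrate to reduce the energy slightly. The forecaster pictured an early transition state that would resemble other methyl additions to arenes.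

Now to the calculation, with one convention for all that comes: counting starts at the separate molecules, with gas-phase electronic energy. Structures and energies stem from the neural network potential OrbMol v2.

In the calculation the step has a reaction energy of -23.8 kcal/mol between the isolated, relaxed molecules of the two sides. The addition carries a barrier of 5.9 kcal/mol. The blind guess of 6.0 kcal/mol for the barrier was 0.1 kcal/mol too high. The path started from one initial conformer.

Now the ring bonds at C2. The optimised structures give C8-C2 at 1.41 Å at the path's start, C8-C2 measuring 1.43 Å at the saddle point and C8-C2 measuring 1.51 Å at the end of the path. The other ring bond shows C2-C5 at 1.38 Å at the start of the path, C2-C5 measuring 1.40 Å at the saddle point and C2-C5 measuring 1.50 Å at the product end of the path.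

And the new bond, which you asked about? The computed structures have C2-C7 at 1.55 Å at the path's product end and C2-C7 measuring 2.23 Å in the transition state. The guess of 2.32 Å for C2-C7 came out 0.09 Å too long. The potential mimics ωB97M-V/def2-TZVPD. A shift fitted to DFT on like steps raised the energy of the separated reactants by four tenths of a kcal/mol.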